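Start with what sits around the reacting atoms in `COC(=O)[C@@]1(Cl)C[C@@H:5]2[CH:6]=[CH:1][C@H:9]1[C:8](=O)[O:4]2>>O=[C:8]=[O:4].COC(=O)[C@@]1(Cl)C[CH:5]=[CH:6][CH:1]=[CH:9]1`. C9 carries the carbonyl carbon C8 and stands next to the quaternary carbon with the chlorine and the ester group. C5 carries the ring oxygen O4 and stands next to a methylene. Between them lie C6 and C1, joined by a double bond. C8 and O4 are bonded to each other, so the lactone bridge links C9 to C5.

What has to change? C9-C8 and C5-O4 break, and C1-C6 drops to a single bond. C9-C1 and C6-C5 each rise to a double bond, and O4-C8 gains double-bond character. The step drawn here, read from left to right, is a retro-Diels-Alder loss of carbon dioxide from the bicyclic adduct of a 2-pyrone and an alkene.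

How high should the barrier be? The forecaster pictured one concerted event with six electrons moving in a cycle and no intermediate. It reasoned that nothing polar or ionic would have to be created. The forecaster judged that the ester group might weaken C9-C8 a little and no more. A barrier close to that of a plain unsubstituted lactone of this type would then be expected.

And the energy balance? The forecaster reasoned that carbon dioxide is an exceptionally stable fragment. It argued that the frame would shed its bridge and that the product would gain a conjugated diene. Trading two sigma bonds for two pi bonds was thought to be roughly balanced. On electronic energy alone the step was expected to run downhill.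

Now fix your terms: the level is ωB97M-V/def2-TZVP//B3LYP-D3(BJ)/def2-SVP in the gas phase, the energies are given in electronic energy and a barrier is counted from the reactant at its lowest located minimum, unless something else is named. The calculation gives a barrier of 37.4 kcal/mol at ωB97M-V/def2-TZVP//B3LYP-D3(BJ)/def2-SVP in the gas phase, in electronic energy, above the reactant at its lowest located minimum. On the height of this climb, the blind forecast of 32.0 kcal/mol for the barrier in electronic energy above the reactant at its lowest located minimum at ωB97M-V/def2-TZVP//B3LYP-D3(BJ)/def2-SVP in the gas phase lies 5.4 kcal/mol under the calculated value.

You can quote that saddle point in other kinds of energy. Zero-point energy is the vibrational energy a molecule keeps even in its lowest state. Include it and you reach a barrier of 34.7 kcal/mol at ωB97M-V/def2-TZVP//B3LYP-D3(BJ)/def2-SVP in the gas phase, in electronic energy with zero-point energy, above the reactant at its lowest located minimum. Enthalpy comes next, with a barrier of 35.1 kcal/mol at ωB97M-V/def2-TZVP//B3LYP-D3(BJ)/def2-SVP in the gas phase, in enthalpy, above the reactant at its lowest located minimum. For free energy you take a barrier of 34.4 kcal/mol at ωB97M-V/def2-TZVP//B3LYP-D3(BJ)/def2-SVP in the gas phase, in free energy (harmonic, 1 atm), above the reactant at its lowest located minimum. Switch the standard state and you have a barrier of 34.4 kcal/mol at ωB97M-V/def2-TZVP//B3LYP-D3(BJ)/def2-SVP in the gas phase, in free energy (harmonic, 1 M), above the reactant at its lowest located minimum. Treat the low modes differently and you find a barrier of 34.4 kcal/mol at ωB97M-V/def2-TZVP//B3LYP-D3(BJ)/def2-SVP in the gas phase, in free energy (low modes after Grimme, 1 atm), above the reactant at its lowest located minimum. With both changes you arrive at a barrier of 34.4 kcal/mol at ωB97M-V/def2-TZVP//B3LYP-D3(BJ)/def2-SVP in the gas phase, in free energy (low modes after Grimme, 1 M), above the reactant at its lowest located minimum.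

Where does the count start? The minimum at the reactant end of the path is a starting point of its own, and from there you read a barrier of 37.4 kcal/mol at ωB97M-V/def2-TZVP//B3LYP-D3(BJ)/def2-SVP in the gas phase, in electronic energy, above the minimum at the reactant end of the path.

Where does the step lead? The step has a reaction energy of -8.0 kcal/mol at ωB97M-V/def2-TZVP//B3LYP-D3(BJ)/def2-SVP in the gas phase, in electronic energy, between the minima at the two ends of the path. The step shows a reaction energy of -12.1 kcal/mol at B3LYP-D3(BJ)/def2-SVP in the gas phase, in electronic energy, between the minima at the two ends of the path. The step ends with a reaction energy of -4.1 kcal/mol at ωB97M-V/def2-TZVP//B3LYP-D3(BJ)/def2-SVP in the gas phase, in electronic energy, between the separate, relaxed molecules of the two sides. The blind forecast of -12.0 kcal/mol for the reaction energy in electronic energy between the separate, relaxed molecules of the two sides at ωB97M-V/def2-TZVP//B3LYP-D3(BJ)/def2-SVP in the gas phase lies 7.9 kcal/mol under the calculated value.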